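`c1ccc([N-:7][N+:3]#[CH:2])cc1.FC(F)(F)OC[C:4]#[CH:5]>>FC(F)(F)OC[c:4]1[n:7](-c2ccccc2)[n:3][cH:2][cH:5]1`

`c1ccc([N-:7][N+:3]#[CH:2])cc1.FC(F)(F)C[C:4]#[CH:5]>>FC(F)(F)C[c:4]1[n:7](-c2ccccc2)[n:3][cH:2][cH:5]1`

One class holds both reactions shown: taken from left to right as drawn, either one is a 1,3-dipolar cycloaddition of a nitrile imine to an alkyne.

One atom tells the two drawings apart: the trifluoromethoxy member has an oxygen between the methylene carbon and the carbon bearing the three fluorines, and in the trifluoromethyl member the methylene carbon carries that fluorinated carbon directly. The left-hand side of each reaction holds two molecules. One is the nitrile imine, the same in both, with a phenyl group on N7, a negative formal charge on N7, a positive formal charge on N3, and a hydrogen on C2. The other is a terminal alkyne, with a hydrogen on C5 and the methylene carbon on C4. The right-hand side of each holds one molecule, built on a five-membered ring of C4, N7, N3, C2 and C5.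

The right-hand side has two bonds that the left-hand side lacks, C2-C5 and N7-C4, and they close the ring. The triple bonds C2-N3 and C5-C4 are gone, with both pairs of atoms still bonded as ring bonds. The formal charges on N3 and N7 are gone too.

The changed group holds none of these bonds. On the left-hand side it stands on the methylene carbon attached to the alkyne carbon C4. On the right-hand side it stands on the methylene carbon attached to the ring carbon C4, which now has N7 as a neighbour. In both members, then, the group is next to the methylene carbon and one carbon away from C4.

Neither the level nor the medium changes: each number is a reaction energy at B3LYP-D3(BJ)/def2-SVP in the gas phase; a reaction energy is, for both members, the difference between the separate, relaxed molecules of the two sides, left-hand side subtracted from right-hand side; neither kind of energy has structures of its own: structures and harmonic frequencies are those of B3LYP-D3(BJ)/def2-SVP; reaction energies are ranked with their signs, the more negative being the lower, and not ranked at 1.0 kcal/mol or less apart; free energy is meant at 298.15 K, with each molecule as an ideal gas at 1 atm; where two molecules become one, the free motion of two is traded for vibration in one, and the entropy so lost puts the reaction energy in free energy above the electronic one.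

In electronic energy the trifluoromethoxy member shows a reaction energy of -111.0 kcal/mol, the trifluoromethyl member one of -109.5 kcal/mol: the trifluoromethoxy member is lower in reaction energy by 1.5 kcal/mol.

The reaction energies in free energy are -90.7 kcal/mol (the trifluoromethoxy member) and -89.0 kcal/mol (the trifluoromethyl member): a difference of 1.7 kcal/mol, and the trifluoromethoxy member lies lower.

Subtracting the trifluoromethoxy member's reaction energy from the trifluoromethyl member's gives the energy of a formal exchange: the trifluoromethyl member's reaction forwards, the trifluoromethoxy member's backwards.

Between electronic energy and free energy the shifts in reaction energy are +20.3 kcal/mol for the trifluoromethoxy member, +20.5 kcal/mol for the trifluoromethyl member; that takes the difference from +1.5 kcal/mol to +1.7 kcal/mol: a change of 0.2 kcal/mol.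

From 136 reactions of this class 114 pairs were formed and counted: this change of the kind of energy shifts a reaction energy by 19.5 kcal/mol and the difference within a pair by 0.4 kcal/mol, median sizes; in eight pairs out of ten the difference changes by at most 1.0 kcal/mol; of 87 pairs with a lower member in electronic energy, that member is still the lower in free energy in 83, the other one in 1, and the call is too close in 3; this pair is part of that count.

For a pair of the class that was not counted, the difference in electronic energy serves as the estimate in free energy, to within 1.0 kcal/mol eight times out of ten; of the 87 ranked pairs the ranking survives in 83; one reaction energy alone shifts by 19.5 kcal/mol in the median, at least double the 0.4 kcal/mol of a difference; the 1.0 kcal/mol reflects how the differences scatter, not how accurate the harmonic treatment is.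

The rule, applied to this pair, misses by 0.2 kcal/mol, within the 1.0 kcal/mol allowed; the trifluoromethoxy member stays the lower member, in electronic energy and in free energy.

How often such an estimate holds was counted on some computed cases of the class; for further cases it may hold less often.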